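I read the drawing before anything else. The step as drawn is `CC(=O)c1ccc([C:9]#[N+:1][CH2-:7])cc1.c1coc([C:6]#[N:8])n1>>CC(=O)c1ccc([C:9]2=[N:1][CH2:7][N:8]=[C:6]2c2ncco2)cc1`.

I take the left partner. C9 carries an aryl ring, and that ring bears an acetyl group on the carbon opposite C9. C9 is triple-bonded to N1, and N1 carries the formal plus charge. N1 is joined to C7, a methylene end with the formal minus charge. That gives a chain of three atoms with C9 and C7 at its ends.

Now the right partner. C6 sits on the oxazole ring, on the carbon between the ring oxygen and the ring nitrogen. C6 is triple-bonded to N8, and N8 carries nothing else.

Now the right side of the arrow. Two bonds form, C9-C6 and C7-N8. C6-N8 and C9-N1 are each drawn triple on the left and double on the right. The product holds a new ring of five atoms. Its members are C9, N1, C7, N8 and C6. The aryl ring stays on C9 and the oxazole ring stays on C6. That fixes the atoms, and I move on.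

As drawn, from left to right, this step is a 1,3-dipolar cycloaddition of a nitrile ylide to a cyano group.

Next I need a common footing for the numbers. Unless something else is named, an energy here is an electronic energy at B3LYP-D3(BJ)/def2-SVP in the gas phase and a barrier is counted from the complex of the two partners. Bond orders are Wiberg bond orders in the IAO basis.

I look at the two distances, C9-C6 and C7-N8. 24% of the way along the stretch of the path in which the bonds change, the electronic energy at B3LYP-D3(BJ)/def2-SVP in the gas phase lies 9.9 kcal/mol above the complex of the two partners; C9-C6 measures 2.40 Å (bond order 0.14), C7-N8 measures 2.60 Å (0.11).

Where does the transition state lie? 39% of the stretch of the path in which the bonds change lies before the transition state.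

How high is the barrier? The calculation finds a barrier that comes to 11.4 kcal/mol above the complex of the two partners, in electronic energy at B3LYP-D3(BJ)/def2-SVP in the gas phase. Beside it stands a barrier that comes to 11.8 kcal/mol above the complex of the two partners, in electronic energy at ωB97M-V/def2-TZVP//B3LYP-D3(BJ)/def2-SVP in the gas phase.

How far have the bond changes come at the transition state? Judged by how far the bond changes have come at the transition state, 23% on average (under 40% early, over 60% late), the transition state is early; the per cent of the stretch says where it lies on the way, which is another measure. The path has a single stage.

I return to C9-C6 and C7-N8. 96% of the way along the stretch of the path in which the bonds change, the electronic energy at B3LYP-D3(BJ)/def2-SVP in the gas phase lies 40.8 kcal/mol below the complex of the two partners; C9-C6 measures 1.60 Å (bond order 0.95), C7-N8 measures 1.57 Å (0.95). At 96% of that stretch the path is not yet at its end: the energy there lies 12.3 kcal/mol above the minimum at the product end of the path. The calculation gives a reaction energy of -53.1 kcal/mol between the minima at the two ends of the path, in electronic energy at B3LYP-D3(BJ)/def2-SVP in the gas phase.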